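What can be read off the drawing before any number is asked for? The reactant `CCC(=O)[C@@:6](C)([CH2:5][CH:9]=[CH2:4])[CH:3]=[CH2:7]` has a carbon, C6, with four carbon neighbours. It bears a methyl group, the propanoyl group, the vinyl group made of C3 and C7, and the allyl chain made of C5, C9 and C4. The product is `CCC(=O)/[C:6](C)=[CH:3]/[CH2:7][CH2:4][CH:9]=[CH2:5]`. To get from one to the other, C5-C6 breaks and C4-C7 forms. C6-C3 rises to a double bond and so does C9-C5. C3-C7 drops to a single bond and so does C4-C9. The six reacting atoms form a ring of six at the transition state, in a chair shape, with the carbonyl group s-cis to the developing C6-C3 double bond.

What would one make of this from the structures alone? The forecaster reasoned that the carbonyl group and the methyl group would stabilise whatever partial radical or allylic character develops at C6. It reasoned that C4-C7 joins two unsubstituted terminal methylene ends and would get no such help. From this the forecaster expected the change of C5-C6 to come before that of C4-C7. It still expected a single event through one saddle, with no intermediate. The forecaster thought that the conjugation gained in the product should pull the transition state toward the reactant side, yet it judged that a cyclic shift of this kind would keep to the midpoint, and central was its guess. The forecaster also expected the substitution at C6 and the new conjugation to bring the barrier below that of an unsubstituted hexadiene.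

Two conventions have to be fixed before the path can be followed. For the energies: unless something else is named, an energy here is an electronic energy at B3LYP-D3(BJ)/def2-SVP in the gas phase, and a barrier is counted from the minimum at the reactant end of the path. For the bonds, bond orders are Wiberg bond orders in the IAO basis.

Where do the two sigma bonds stand at the start of the stretch? In the calculation, at 1% of the stretch of the path in which the bonds change the electronic energy at B3LYP-D3(BJ)/def2-SVP in the gas phase is 7.3 kcal/mol above the minimum at the reactant end of the path, with C4-C7 at 2.74 Å (bond order 0.04), C5-C6 at 1.61 Å (0.90).

The next thing to know is the top of the profile, and what the same two bonds look like there. The computed path shows that at 52% of that stretch the energy is 26.5 kcal/mol, with C4-C7 at 2.22 Å (bond order 0.38), C5-C6 at 2.17 Å (0.40). This point is the saddle itself: the transition state comes at 52% of the stretch of the path in which the bonds change. On the position, the blind forecast that the transition state would be central holds: judged by how far the bond changes have come, the transition state is central.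

How high is the climb, then? The profile has a barrier in electronic energy above the minimum at the reactant end of the path at B3LYP-D3(BJ)/def2-SVP in the gas phase that comes to 26.5 kcal/mol. A sceptic asks for a second opinion on the same geometries, and the single-point calculation yields a barrier in electronic energy above the minimum at the reactant end of the path at ωB97M-V/def2-TZVP//B3LYP-D3(BJ)/def2-SVP in the gas phase that comes to 34.5 kcal/mol. The blind forecast of 27.0 kcal/mol for the barrier in electronic energy above the minimum at the reactant end of the path at B3LYP-D3(BJ)/def2-SVP in the gas phase came out 0.5 kcal/mol too high, which counts as a hit.

Does anything interrupt the path between its two ends? Regarding the shape of the profile, the blind forecast that the path would run in one stage holds: the path has a single stage.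

What remains is the question of sequence for the two sigma bonds. For the breaking bond, C5-C6 reaches half of its change at 47% of the stretch of the path in which the bonds change. For the forming bond, C4-C7 reaches half of its change at 60% of that stretch. As to which comes before the other, the blind forecast that C5-C6 would change before C4-C7 along the path has the numbers leaning in its favour: they put C5-C6 ahead, though not by enough on every measure for a firm call.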